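`C[C@H:3](F)[CH2:9][O:6][CH:4]=[O:5]>>C[C:3](F)=[CH2:9].[O:6]=[CH:4][OH:5]`

`COC[C@@H:3](C)[CH2:9][O:6][CH:4]=[O:5]>>COC[C:3](C)=[CH2:9].[O:6]=[CH:4][OH:5]`

As drawn, from left to right, either reaction is an ester pyrolysis (syn elimination of an acid from a carboxylic or carbonic ester).

One change between the structures: the group on C3 is a fluoro group in the fluoro member and a methoxymethyl group in the methoxymethyl member. Everything else in the reacting part is shared. Each molecule is a formate ester: the methylene carbon C9 is tied through O6 to the formyl carbon C4, and O5 is the carbonyl oxygen on C4. C3 is bonded to C9 and also carries a methyl group, H3 and the varied group. The varied group therefore stands directly on a reacting atom, the carbon that gives up H3. In both reactions H3-O5 forms, H3-C3 breaks and C9-O6 breaks. C3-C9 rises to a double bond, O6-C4 rises to a double bond, and C4-O5 drops to a single bond. At the transition state the reacting atoms form a ring of six atoms. The products are formic acid, built from O6, C4, O5 and H3, and an alkene with C3 and C9 as its double-bonded carbons, still carrying the methyl group and the varied group on C3.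

Every barrier below is an electronic energy in the gas phase; a gap is called only where it is larger than 1.0 kcal/mol; one set of geometries, from B3LYP-D3(BJ)/def2-SVP, serves both levels; both members' barriers are counted from the reactant at its lowest located minimum.

At B3LYP-D3(BJ)/def2-SVP the calculation gives 53.8 kcal/mol for the fluoro member and 50.4 kcal/mol for the methoxymethyl member: the two lie 3.4 kcal/mol apart, and the methoxymethyl member has the lower barrier.

The fluoro member's barrier stands at 58.8 kcal/mol and the methoxymethyl member's at 53.9 kcal/mol at ωB97M-V/def2-TZVP; the gap is 4.9 kcal/mol, and the lower barrier is the methoxymethyl member's.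

From B3LYP-D3(BJ)/def2-SVP to ωB97M-V/def2-TZVP the fluoro member's barrier moves by +5.0 kcal/mol and the methoxymethyl member's by +3.5 kcal/mol; the gap between the two, counted as the methoxymethyl member's barrier less the fluoro member's, changes from -3.4 kcal/mol to -4.9 kcal/mol, by 1.5 kcal/mol.

Taking the counted pairs of the class together, 202 pairs of 216 reactions, a barrier's move has a median size of 5.0 kcal/mol, a gap's move one of 0.6 kcal/mol, and eight of ten gaps move by no more than 1.2 kcal/mol; the order that is called at B3LYP-D3(BJ)/def2-SVP, in 144 pairs, stands at ωB97M-V/def2-TZVP in 130, is turned round in none and is too close to call in 14; this pair is one of those counted.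

When a further pair of the class is taken up, take the gap at B3LYP-D3(BJ)/def2-SVP as the estimate of the gap at ωB97M-V/def2-TZVP, usually to within 1.2 kcal/mol; a single barrier is another matter: its median move, 5.0 kcal/mol, is at least twice the gap's, 0.6 kcal/mol; the 1.2 kcal/mol comes from the spread of the gaps' moves and says nothing of the error of either level.

This pair's own move of the gap, 1.5 kcal/mol, lies beyond the 1.2 kcal/mol that covers eight cases of ten; and the order stands: the lower barrier is the methoxymethyl member's at B3LYP-D3(BJ)/def2-SVP and at ωB97M-V/def2-TZVP.

How often such an estimate holds was counted on some computed cases of the class; for further cases it may hold less often.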